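Which bonds have to be made and which broken, label by label, in `[CH3:7][OH:4].c1ccc([C:5](C2CC2)=[O:1])cc1>>[CH2:7]=[O:4].c1ccc([C@H:5](C2CC2)[OH:1])cc1`? As drawn, from left to right, this step is an uncatalysed transfer of two hydrogens from an alcohol to a carbonyl group. Two bonds form, H7-C5 and H4-O1, and two break, H7-C7 and O4-H4. Where do these two hydrogens sit at the start? Both sit on methanol, `[CH3:7][OH:4]`. Its carbon, C7, carries three hydrogens, and H7 is one of them; its oxygen, O4, carries H4. What is there to receive them? You have the ketone `[O:1]=[C:5](c1ccccc1)C1CC1`, whose carbonyl group consists of carbon C5 and oxygen O1. And what else sits at C5? Two carbon substituents: a phenyl ring of six carbons and a cyclopropyl ring of three carbons. Neither ring has a bond among the changes, and each stands intact on both sides of the arrow. At C7, the partners are simply hydrogens and O4. Now pair the atoms up. H7 leaves one carbon, C7, for another carbon, C5. H4 leaves one oxygen, O4, for another oxygen, O1. What happens to the two carbon-oxygen bonds? C7-O4 rises to a double bond, and C5-O1 drops to a single bond. Two new molecules stand on the right. One is formaldehyde, `[CH2:7]=[O:4]`, in which C7 keeps two hydrogens. The other is the secondary alcohol `[OH:1][C@H:5](c1ccccc1)C1CC1`: C5 now bears the former H7 beside O1 and its two rings, O1 bears the former H4, and the new stereocentre at C5 is drawn with one definite configuration. Both barriers are electronic energies in the gas phase, counted from the separated molecules, on geometries from B3LYP-D3(BJ)/def2-SVP. The barrier of this step: 30.8 kcal/mol at B3LYP/def2-SVP; 25.3 kcal/mol at B3LYP-D3(BJ)/def2-SVP; the move, -5.5 kcal/mol. In its class, 75 steps computed alike, the same change comes to -5.2 kcal/mol in the median and to between -6.8 kcal/mol and -4.2 kcal/mol in eight of ten: this step lies inside that span. Add the class's median to a barrier at B3LYP/def2-SVP: in eight of ten or more of these steps the sum lay within 1.6 kcal/mol of the barrier at B3LYP-D3(BJ)/def2-SVP; on a next step of the class allow for as much. This step's own sum, 25.6 kcal/mol, misses its barrier at B3LYP-D3(BJ)/def2-SVP by 0.3 kcal/mol: within the allowance; with nothing added the two barriers lie 5.5 kcal/mol apart; this step is itself among the 75 steps counted. On the same geometries the more reliable ωB97M-V/def2-TZVP gives this step a barrier of 34.0 kcal/mol.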